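`C[C:3]#[N+:9][S-:6].CCN(C)[C:1]#[N:5]>>CCN(C)[c:1]1[s:6][n:9][c:3](C)[n:5]1` is the ethyl member and `C[C:3]#[N+:9][S-:6].CC(C)N(C)[C:1]#[N:5]>>CC(C)N(C)[c:1]1[s:6][n:9][c:3](C)[n:5]1` is the isopropyl member. The two reactions shown share their class: either one, taken from left to right as drawn, is a 1,3-dipolar cycloaddition of a nitrile sulfide to a cyano group.

The single change between the two structures is one group on the amino nitrogen of the cyano compound: an ethyl group in the ethyl member, an isopropyl group in the isopropyl member. On the left-hand side of each reaction stand two molecules. One is the nitrile sulfide `C[C:3]#[N+:9][S-:6]`, a chain of C3, N9 and S6 with a methyl group on C3, a positive formal charge on N9 and a negative one on S6. The other is the cyano compound, `CCN(C)[C:1]#[N:5]` in the ethyl member and `CC(C)N(C)[C:1]#[N:5]` in the isopropyl member, with C1 triply bonded to N5. On the right-hand side stands one molecule, `CCN(C)[c:1]1[s:6][n:9][c:3](C)[n:5]1` in the ethyl member and `CC(C)N(C)[c:1]1[s:6][n:9][c:3](C)[n:5]1` in the isopropyl member: a neutral five-membered ring of C1, S6, N9, C3 and N5. In both members the right-hand side has two bonds that the left-hand side lacks, C3-N5 and S6-C1. No bond between labelled atoms is gone; C3-N9 and N5-C1, drawn triple on the left-hand side, are ring bonds on the right-hand side. The changed group stands on the amino nitrogen on each side. That nitrogen is bonded to C1, an atom whose bonds change, so the group itself sits further off, two bonds from C1.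

For both members the reaction energy is taken between the separate, relaxed molecules of the two sides, right-hand side less left-hand side; the four reaction energies are computed at B3LYP-D3(BJ)/def2-SVP for the gas phase; the same structures, optimised at B3LYP-D3(BJ)/def2-SVP, are used for both kinds of energy, and the harmonic frequencies come from that level; reaction energies are ranked with their signs, the more negative being the lower, and not ranked at 1.0 kcal/mol or less apart; free energy is meant at 298.15 K, with each molecule as an ideal gas at 1 atm; two molecules end as one in both reactions: translation and rotation are given up for vibration, a loss of entropy that the free energy counts and the electronic energy does not. For the reaction energy in electronic energy the calculation returns -61.0 kcal/mol for the ethyl member and -59.7 kcal/mol for the isopropyl member: a difference of 1.3 kcal/mol, and the ethyl member lies lower. Taken in free energy, the reaction energy is -44.3 kcal/mol in the ethyl member's case and -43.4 kcal/mol in the isopropyl member's; with a difference of 0.9 kcal/mol no lower member is named. Subtracting the ethyl member's reaction energy from the isopropyl member's gives the energy of a formal exchange: the isopropyl member's reaction forwards, the ethyl member's backwards. As the kind of energy changes, the ethyl member's reaction energy shifts by +16.7 kcal/mol, the isopropyl member's by +16.3 kcal/mol; the difference reads +1.3 kcal/mol in electronic energy and +0.9 kcal/mol in free energy and so changes by 0.4 kcal/mol. Within the class (40 counted pairs from 30 reactions), by size, reaction energies shift by 16.8 kcal/mol in the median and differences change by 0.5 kcal/mol; eight in ten differences change by no more than 0.7 kcal/mol; 32 pairs can be ranked in electronic energy, and in free energy the ranking is unchanged in 29, reversed in none and lost, as too close, in 3; this pair is one of the pairs counted for the class. If a pair is a new one of this class, the difference in electronic energy is kept as the estimate in free energy, with 0.7 kcal/mol either way covering eight cases out of ten; in 29 of the 32 ranked pairs the lower member stays the same; one reaction energy alone shifts by 16.8 kcal/mol in the median, at least double the 0.5 kcal/mol of a difference; what is measured is the change of the kind of energy, not the error of the harmonic treatment. This pair: a change of 0.4 kcal/mol in the difference, within the 0.7 kcal/mol that covers eight pairs in ten; the ethyl member lies lower in electronic energy, while in free energy no lower member can be named.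

How often such an estimate holds was counted on some computed cases of the class; for further cases it may hold less often.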